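In `C[Si](C)(C)[C@H:6]1[CH2:5][CH:8]=[N:7]1>>C[Si](C)(C)/[CH:6]=[N:7]\[CH:8]=[CH2:5]`, C5-C6 breaks, C5-C8 rises to a double bond, N7-C6 rises to a double bond, and C8-N7 drops to a single bond. The reactant as drawn holds a four-membered ring. The trimethylsilyl group stands on C6, which is bonded to N7 on both sides of the arrow. The product is an open chain in which N7 links C6 and C8. C5 ends as a terminal methylene. The step drawn here, read from left to right, is a four-electron ring opening of a 1-azetine.

How high is the saddle point between these two ends? Does its height depend on the kind of energy quoted? From which point is it counted? And where does the step lead?

The first number needs a convention: energies are given in electronic energy at ωB97M-V/def2-TZVP//B3LYP-D3(BJ)/def2-SVP in the gas phase, unless something else is named, and a barrier is counted from the reactant at its lowest located minimum. The step faces a barrier of 33.4 kcal/mol in electronic energy above the reactant at its lowest located minimum at ωB97M-V/def2-TZVP//B3LYP-D3(BJ)/def2-SVP in the gas phase. This bare electronic energy is the start of a sequence of corrections. Zero-point energy is the vibrational energy that a molecule retains even in its lowest vibrational state. With that term in the count, the step has a barrier of 31.9 kcal/mol in electronic energy with zero-point energy above the reactant at its lowest located minimum at ωB97M-V/def2-TZVP//B3LYP-D3(BJ)/def2-SVP in the gas phase. Enthalpy is the next kind on the way, and there the step has a barrier of 31.8 kcal/mol in enthalpy above the reactant at its lowest located minimum at ωB97M-V/def2-TZVP//B3LYP-D3(BJ)/def2-SVP in the gas phase. Free energy comes next, and the harmonic treatment gives the step a barrier of 32.3 kcal/mol in free energy (harmonic, 1 atm) above the reactant at its lowest located minimum at ωB97M-V/def2-TZVP//B3LYP-D3(BJ)/def2-SVP in the gas phase. The low modes then receive their own treatment, which leads to a barrier of 32.2 kcal/mol in free energy (low modes after Grimme, 1 atm) above the reactant at its lowest located minimum at ωB97M-V/def2-TZVP//B3LYP-D3(BJ)/def2-SVP in the gas phase. The standard state remains as the last variable. For the harmonic treatment, the step has a barrier of 32.3 kcal/mol in free energy (harmonic, 1 M) above the reactant at its lowest located minimum at ωB97M-V/def2-TZVP//B3LYP-D3(BJ)/def2-SVP in the gas phase. With the low modes after Grimme, it has a barrier of 32.2 kcal/mol in free energy (low modes after Grimme, 1 M) above the reactant at its lowest located minimum at ωB97M-V/def2-TZVP//B3LYP-D3(BJ)/def2-SVP in the gas phase.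

The starting point of the count is the remaining question about the barrier. One molecule rearranges here, so the count starts from that one species. Every number so far counts from the reactant at its lowest located minimum. The minimum at the reactant end of the path is a starting point of its own, and from it the calculation finds a barrier of 33.4 kcal/mol in electronic energy above the minimum at the reactant end of the path at ωB97M-V/def2-TZVP//B3LYP-D3(BJ)/def2-SVP in the gas phase.

Where the step leads is the last question. The path shows a reaction energy in electronic energy between the minima at the two ends of the path at B3LYP-D3(BJ)/def2-SVP in the gas phase that comes to -4.6 kcal/mol. The step has a reaction energy in electronic energy between the minima at the two ends of the path at ωB97M-V/def2-TZVP//B3LYP-D3(BJ)/def2-SVP in the gas phase that comes to 0.0 kcal/mol.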